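`OC[CH-:6][NH+:2]=[CH2:3].N[CH:5]=O`

Notes to self on the bookkeeping of this one. Two bonds have to be made, C6-H5 and C3-C5, and one bond, C5-H5, has to break. The whole thing as drawn is `OC[CH-:6][NH+:2]=[CH2:3].N[CH:5]=O>>N[C:5](=O)[CH2:3][NH:2][CH2:6]CO`.

The partners. One is `OC[CH-:6][NH+:2]=[CH2:3]`: N2 carries the formal positive charge and is drawn double-bonded to the methylene carbon C3, while its other neighbour C6 carries the formal negative charge and holds the hydroxymethyl group. The other is `N[CH:5]=O`, where C5 is the carbonyl carbon and H5 is the hydrogen on it. In the product `N[C:5](=O)[CH2:3][NH:2][CH2:6]CO` the carbonyl carbon C5 is attached to C3, and the former H5 sits on C6. N2 ends up as a plain amine nitrogen between C3 and C6, with single bonds drawn to both. The formal charges are gone.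

The reacting atoms C6, N2, C3, C5 and H5 close a ring of five atoms at the transition state. H5 leaves C5 for one end of the three-atom unit, and C5 itself attaches to the other end.

Questions to keep open while walking the path. How many stages does the path have? Where on it does the transition state lie? How long are the two new bonds there, and how much of C5-H5 is left? How high is the barrier? And where does each of the three bonds pass the midpoint of its own change?

Conventions before anything else: the charges are IAO charges and the bond orders are of Wiberg's kind, in the IAO basis. For the energies, barriers are counted from the complex of the two partners; unless something else is named they are given in electronic energy, in the gas phase, at B3LYP-D3(BJ)/def2-SVP.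

On the overall form of the path, the path has a single stage. As for the saddle point, the transition state lies at 51% of the stretch of the path in which the bonds change, and judged by how far the bond changes have come, the transition state is early.

Things to look at there are the gap from H5 to C6, the gap from C3 to C5, and the stretch in the bond that still holds H5. In the calculation, 51% into the stretch of the path in which the bonds change, the electronic energy at B3LYP-D3(BJ)/def2-SVP in the gas phase stands at 23.9 kcal/mol above the complex of the two partners; C6-H5 is 1.58 Å long (bond order 0.32), C3-C5 is 2.11 Å long (0.39), C5-H5 is 1.29 Å long (0.58).

That top of the path is the barrier, and the geometry level gives a 23.9 kcal/mol barrier in electronic energy above the complex of the two partners at B3LYP-D3(BJ)/def2-SVP in the gas phase. A single-point energy on the same geometries yields a 23.4 kcal/mol barrier in electronic energy above the complex of the two partners at ωB97M-V/def2-TZVP//B3LYP-D3(BJ)/def2-SVP in the gas phase.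

Now the midpoints of the three bond changes, one by one. For the hydrogen's new bond, C6-H5 reaches half of its change at 57% of the stretch of the path in which the bonds change. For the carbon-carbon bond, C3-C5 reaches half of its change at 56% of that stretch. For the bond being given up, C5-H5 reaches half of its change at 57% of that stretch.

What remains is the product end. Check there where H5 sits relative to C5 and C6, and what length the bond between C3 and C5 has: 98% into the stretch of the path in which the bonds change, the electronic energy at B3LYP-D3(BJ)/def2-SVP in the gas phase stands at 23.6 kcal/mol below the complex of the two partners; C6-H5 is 1.12 Å long (bond order 0.91), C3-C5 is 1.78 Å long (0.82), C5-H5 is 2.15 Å long (0.02).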